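I start with the two reactants, `C[C:7]1(C)[O:2][CH:6]=[C:1]1C1OCCO1` and `CCC(=O)[C:1]1=[CH:6][O:2][C:7]1(C)C`. Each holds a ring of four atoms with one oxygen in it and two methyl groups on one ring carbon. I read the connections off the labels. O2 is bonded to C6 and to C7, C6 is double-bonded to C1, and C1 closes the ring by its bond to C7. The one difference sits on C1: a 1,3-dioxolan-2-yl group in the first reactant, a propanoyl group in the second.

Now the changes as drawn, `C[C:7]1(C)[O:2][CH:6]=[C:1]1C1OCCO1>>C[C:7](C)=[C:1](C1OCCO1)[CH:6]=[O:2]` for the first and `CCC(=O)[C:1]1=[CH:6][O:2][C:7]1(C)C>>CCC(=O)[C:1]([CH:6]=[O:2])=[C:7](C)C` for the second. O2-C7 breaks, and the ring opens. O2-C6 rises to a double bond. C1-C7 rises to a double bond. C6-C1 drops to a single bond. C1 keeps all its neighbours, and that settles the position of the group. It stands on an atom that neither gains nor loses a neighbour, right next to C7, the atom that parts from O2.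

I have four questions. What does swapping this group do to the barrier? How far has the breaking bond come at each transition state? What charges sit at its two ends? Where does each step end?

I take the barrier now, and I need an energy for it. What follows is electronic energy at ωB97M-V/def2-TZVP on geometries from B3LYP-D3(BJ)/def2-SVP in the gas phase, with each barrier counted from the reactant at its lowest located minimum, wherever nothing else is named. In the calculation, from the propanoyl member to the 1,3-dioxolan-2-yl member the barrier in electronic energy above the reactant at its lowest located minimum at ωB97M-V/def2-TZVP//B3LYP-D3(BJ)/def2-SVP in the gas phase goes up by 3.3 kcal/mol, from 23.5 kcal/mol to 26.8 kcal/mol.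

I move on to the two transition states. Bond orders are Wiberg bond orders in the IAO basis and charges are IAO charges, at B3LYP-D3(BJ)/def2-SVP. O2-C7 is the bond I ask about, the one drawn as breaking. How far has it come? The share of its change in bond order that O2-C7 has made at the transition state of the propanoyl member, 63%, and that at the transition state of the 1,3-dioxolan-2-yl member, 59%, are about the same. I take that as the finding for this bond and read nothing into the two percentages. Where does each saddle point stand on its path? The transition state of the propanoyl member is late, and the transition state of the 1,3-dioxolan-2-yl member is central.

The two ends of that bond come next. The calculation places a charge of -0.45 e on O2 at the transition state of the propanoyl member and a charge of 0.31 e on C7. The same two atoms carry a charge of -0.47 e on O2 at the transition state of the 1,3-dioxolan-2-yl member and a charge of 0.29 e on C7.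

I go to the open-chain products. The reaction energy in electronic energy between the reactant and the product, each at its lowest located minimum at ωB97M-V/def2-TZVP//B3LYP-D3(BJ)/def2-SVP in the gas phase for the 1,3-dioxolan-2-yl member, -18.1 kcal/mol, is lower than that for the propanoyl member, -12.9 kcal/mol.

I finish with the pair of barriers from the method behind the geometries, where the barrier in electronic energy above the reactant at its lowest located minimum at B3LYP-D3(BJ)/def2-SVP in the gas phase for the 1,3-dioxolan-2-yl member, 23.1 kcal/mol, is higher than that for the propanoyl member, 19.7 kcal/mol.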